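Student: For `C[C:4](C)(N)[CH:5]1[C-:3]=[NH+:6]C=[CH:1]1>>C[C:4](C)(N)[c:3]1[nH:6]c[cH:1][cH:5]1`, how high is the barrier, and how far does that number depend on the level of theory?

Tutor: C4-C3 has to form and C4-C5 has to break, so C4, with its two methyl groups and its amino group, passes from C5 to the neighbouring ring atom C3. In the same step N6-C3 drops to a single bond and C3-C5 rises to a double bond. The five-membered ring of the reactant carries a formal negative charge on C3 and a formal positive charge on N6; the ring of the product carries neither. At the saddle point three of the labelled atoms form a ring, and a bond that changes lies outside that ring.

Two questions are open. How high does that saddle point stand above the reactant, and how much energy does the whole step set free? The saddle point and the minima on both sides were optimised at B3LYP-D3(BJ)/def2-SVP, and every other level here is a single point on those geometries.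

To begin with, the level is B3LYP-D3(BJ)/def2-SVP in the gas phase and the energies are given in electronic energy, unless something else is named; a barrier is counted from the minimum at the reactant end of the path. The calculation finds a barrier of 22.6 kcal/mol in electronic energy above the minimum at the reactant end of the path at B3LYP-D3(BJ)/def2-SVP in the gas phase. For the whole step it has a -54.3 kcal/mol reaction energy in electronic energy between the minima at the two ends of the path at B3LYP-D3(BJ)/def2-SVP in the gas phase.

Student: What happens to those two numbers at the other levels?

Tutor: Let us take them one at a time, starting with the level that keeps the basis set and leaves out the dispersion term. Its answer for the climb is a barrier of 23.6 kcal/mol in electronic energy above the minimum at the reactant end of the path at B3LYP/def2-SVP//B3LYP-D3(BJ)/def2-SVP in the gas phase. For the whole step there is a -55.1 kcal/mol reaction energy in electronic energy between the minima at the two ends of the path at B3LYP/def2-SVP//B3LYP-D3(BJ)/def2-SVP in the gas phase. At B3LYP-D3(BJ)/def2-SVP, in electronic energy, the D3(BJ) dispersion term moves the barrier, counted from the minimum at the reactant end of the path, by 1.0 kcal/mol, which counts as about the same.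

Now another functional and another basis set come in at once. Here the climb comes out as a barrier of 26.3 kcal/mol in electronic energy above the minimum at the reactant end of the path at M06-2X/def2-TZVP//B3LYP-D3(BJ)/def2-SVP in the gas phase. The step as a whole comes to a -53.0 kcal/mol reaction energy in electronic energy between the minima at the two ends of the path at M06-2X/def2-TZVP//B3LYP-D3(BJ)/def2-SVP in the gas phase. In electronic energy in the gas phase, the change from B3LYP-D3(BJ)/def2-SVP to M06-2X/def2-TZVP//B3LYP-D3(BJ)/def2-SVP raises the barrier, counted from the minimum at the reactant end of the path, by 3.6 kcal/mol.

One last level remains to visit. For the climb we now read a barrier of 28.5 kcal/mol in electronic energy above the minimum at the reactant end of the path at ωB97M-V/def2-TZVP//B3LYP-D3(BJ)/def2-SVP in the gas phase. Between reactant and product stands a -50.4 kcal/mol reaction energy in electronic energy between the minima at the two ends of the path at ωB97M-V/def2-TZVP//B3LYP-D3(BJ)/def2-SVP in the gas phase. In electronic energy in the gas phase, the change from B3LYP-D3(BJ)/def2-SVP to ωB97M-V/def2-TZVP//B3LYP-D3(BJ)/def2-SVP raises the barrier, counted from the minimum at the reactant end of the path, by 5.9 kcal/mol.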